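`C[N:4](O)[C:5](C)(C)[C:7](C)(N)[CH3:8]`

Which bonds have to be made and broken among N4, C5, C7 and C8? Take the reaction as drawn: `C[N:4](O)[C:5](C)(C)[C:7](C)(N)[CH3:8]>>C[C:7](N)=[C:5](C)C.C[N:4](O)[CH3:8]`. A class here gathers steps in which the same bonds change; in this step a carbon-nitrogen bond forms, a carbon-carbon bond breaks, a carbon-nitrogen bond breaks and a carbon-carbon single bond becomes a double bond; its fellow members are steps that start from one molecule, from two public data sets, recomputed here. Of a structure only the changing bonds, and which of them have an atom in common, decide on membership; 10 non-hydrogen atoms is the largest member's size.

Look at the reactant, `C[N:4](O)[C:5](C)(C)[C:7](C)(N)[CH3:8]`. What is it? It is a chain of two neighbouring carbons, C5 and C7, and each of them carries a nitrogen. N4 has three neighbours: a methyl group, a hydroxyl group and C5. C5 bears two methyl groups as well as N4 and C7. C7 bears an amino group and two methyl groups, and one of those methyl carbons is C8. Neither C5 nor C7 carries a hydrogen, and no atom in the drawing has a formal charge.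

What has to happen to these atoms? C8 starts on C7 and has to end on N4: C8-N4 forms and C7-C8 breaks. N4 has to part from C5, and C5-N4 breaks. C5-C7 rises to a double bond. Which atoms are involved at the saddle point? N4, C5, C7 and C8, the reacting atoms, form a ring of four atoms there.

And what do you get? One molecule gives two. One product, `C[C:7](N)=[C:5](C)C`, is an enamine, and the new double bond is what sets it apart from the reactant. The other, `C[N:4](O)[CH3:8]`, is a hydroxylamine, and you see C8 as the new methyl group on N4.

The two barriers are taken from the minimum at the reactant end of the path; one level serves throughout, B3LYP-D3(BJ)/def2-SVP, for geometries and harmonic frequencies too; free energies are for an ideal gas at 1 atm, 298.15 K; in this class one molecule passes through the saddle point. Three terms lead from the electronic barrier to the free energy of activation: zero-point energy, thermal enthalpy, and minus the temperature times the entropy, each as a change. This step's barrier is 92.5 kcal/mol in electronic energy and 87.9 kcal/mol in free energy: a correction of -4.6 kcal/mol. The entropy term alone comes to -0.7 kcal/mol: a single molecule keeps its translation and nearly all its rotation on the way to the saddle point. 387 of this class's steps give a median correction of -1.9 kcal/mol; their middle four fifths span -3.4 kcal/mol to -0.8 kcal/mol; the step told here lies under that range. Taking 1.9 kcal/mol off the electronic barrier of each of these steps gave the one in free energy to within 1.5 kcal/mol in at least four cases in five: the margin to keep. Tried on this step: 92.5 kcal/mol with 1.9 kcal/mol taken off comes to 90.6 kcal/mol; the calculation gives 87.9 kcal/mol: 2.7 kcal/mol off, outside the margin.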